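Look at the bonds you have to account for in this step: `C/[CH:5]=[CH:3]/[CH:7]=[CH2:4].Fc1cccc(C[CH:6]=[O:1])c1>>C[C@H:5]1[CH:3]=[CH:7][CH2:4][C@H:6](Cc2cccc(F)c2)[O:1]1`. C4-C6 forms and C5-O1 forms, two new bonds, and a six-membered ring closes through O1, C5, C3, C7, C4 and C6. C3-C5 drops to a single bond, C4-C7 drops to a single bond, and C6-O1 drops to a single bond. C7-C3 rises to a double bond. As drawn, from left to right, this step is a hetero-Diels-Alder reaction of a diene with a heterodienophile. The shape of the transition state is exo.

So how high is the barrier? Which kind of energy do you quote, and where do you start counting? Let us fix a convention to begin with: what follows is electronic energy at ωB97M-V/def2-TZVP on geometries from B3LYP-D3(BJ)/def2-SVP in the gas phase, with each barrier counted from the separated molecules, wherever nothing else is named. The calculation then gives a 21.2 kcal/mol barrier in electronic energy above the separated molecules at ωB97M-V/def2-TZVP//B3LYP-D3(BJ)/def2-SVP in the gas phase.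

What does zero-point energy do? You get a 23.4 kcal/mol barrier in electronic energy with zero-point energy above the separated molecules at ωB97M-V/def2-TZVP//B3LYP-D3(BJ)/def2-SVP in the gas phase. And enthalpy? Here you find a 22.3 kcal/mol barrier in enthalpy above the separated molecules at ωB97M-V/def2-TZVP//B3LYP-D3(BJ)/def2-SVP in the gas phase. Now take free energy, and you arrive at a 37.5 kcal/mol barrier in free energy (harmonic, 1 atm) above the separated molecules at ωB97M-V/def2-TZVP//B3LYP-D3(BJ)/def2-SVP in the gas phase.

What about the low modes? The treatment after Grimme gives each vibration an entropy between that of a harmonic oscillator and that of a free rotor, closer to the rotor the softer the vibration, and it keeps zero-point energy and enthalpy harmonic. With this treatment you have a 38.0 kcal/mol barrier in free energy (low modes after Grimme, 1 atm) above the separated molecules at ωB97M-V/def2-TZVP//B3LYP-D3(BJ)/def2-SVP in the gas phase.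

Next, the standard state. The harmonic treatment gives a 35.6 kcal/mol barrier in free energy (harmonic, 1 M) above the separated molecules at ωB97M-V/def2-TZVP//B3LYP-D3(BJ)/def2-SVP in the gas phase. The Grimme treatment gives a 36.1 kcal/mol barrier in free energy (low modes after Grimme, 1 M) above the separated molecules at ωB97M-V/def2-TZVP//B3LYP-D3(BJ)/def2-SVP in the gas phase.

Where else can you start the count? The two partners also form a complex, and that is a second zero. From there you have a 23.3 kcal/mol barrier in electronic energy above the complex of the two partners at ωB97M-V/def2-TZVP//B3LYP-D3(BJ)/def2-SVP in the gas phase. The same zero, with the Grimme treatment, gives a 26.6 kcal/mol barrier in free energy (low modes after Grimme, 1 atm) above the complex of the two partners at ωB97M-V/def2-TZVP//B3LYP-D3(BJ)/def2-SVP in the gas phase. Counted from the complex of the two partners the barrier in electronic energy at B3LYP-D3(BJ)/def2-SVP in the gas phase is 5.0 kcal/mol higher than counted from the separated molecules. One caution: in a basis of this size each partner borrows the other's basis functions once the two are close, which lowers the complex and the transition state by a few kcal/mol against the separated molecules (basis-set superposition).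

And where does the step lead? The path ends with a -26.5 kcal/mol reaction energy in electronic energy between the minima at the two ends of the path at ωB97M-V/def2-TZVP//B3LYP-D3(BJ)/def2-SVP in the gas phase. The calculation also has a -23.1 kcal/mol reaction energy in electronic energy between the minima at the two ends of the path at B3LYP-D3(BJ)/def2-SVP in the gas phase.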